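`Br[C:8]([CH:7]=[CH2:4])=[CH2:1].FC(F)(F)[CH:2]=[O:5]>>FC(F)(F)[C@@H:2]1[CH2:1][C:8](Br)=[CH:7][CH2:4][O:5]1`

`Br[C:8]([CH:7]=[CH2:4])=[CH2:1].C1CC1[CH:2]=[O:5]>>Br[C:8]1=[CH:7][CH2:4][O:5][C@@H:2](C2CC2)[CH2:1]1`

The two reactions drawn here belong to one class: read from left to right, each is a hetero-Diels-Alder reaction of a diene with a heterodienophile.

The single change between the two structures: the aldehyde partner carries a trifluoromethyl group in the trifluoromethyl member and a cyclopropyl group in the cyclopropyl member. This group sits on C2, the carbonyl carbon, so it is attached directly to a reacting atom. C2 is double-bonded to O5 and also bears one hydrogen. The other partner, in both members, is a bromodiene: a chain of four carbons, C1, C8, C7 and C4, with double bonds between C1 and C8 and between C7 and C4, and a bromine on C8.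

Two bonds form in both members: C1-C2 and C4-O5. No bond breaks outright. C1-C8, C7-C4 and C2-O5 each drop to a single bond, and C8-C7 rises to a double bond. Each product is a six-membered ring with one oxygen, running C2, C1, C8, C7, C4, O5. In that ring, the bromine sits on the alkene carbon C8, and C1 and C4 are methylene carbons. C2 is a stereocentre bonded to O5, C1 and the varied group.

The level B3LYP-D3(BJ)/def2-SVP and the gas phase apply to every barrier here; two barriers that lie 1.0 kcal/mol or less apart count as too close to call; both members' barriers are counted from the separated molecules; both kinds of energy rest on the geometries computed at B3LYP-D3(BJ)/def2-SVP, and the harmonic frequencies are computed there too; zero-point-corrected means that the zero-point energy of the harmonic vibrations is added to the electronic energy. The members are compared by their exo transition states, and the endo ones are left out.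

In electronic energy, the trifluoromethyl member has a barrier of 11.2 kcal/mol and the cyclopropyl member one of 23.9 kcal/mol; the gap is 12.7 kcal/mol, and the lower barrier is the trifluoromethyl member's.

The trifluoromethyl member comes to a barrier of 13.1 kcal/mol in the zero-point-corrected energy, the cyclopropyl member to one of 25.6 kcal/mol: the trifluoromethyl member has the lower barrier, by 12.5 kcal/mol.

Between electronic energy and the zero-point-corrected energy the two barriers move by +1.9 kcal/mol (the trifluoromethyl member) and +1.7 kcal/mol (the cyclopropyl member); the gap, the cyclopropyl member's barrier less the trifluoromethyl member's, goes from +12.7 kcal/mol to +12.5 kcal/mol: a move of 0.2 kcal/mol.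

Across 509 counted pairs of 516 reactions in this class, 2.1 kcal/mol is the median size of a barrier's move and 0.2 kcal/mol that of a gap's; eight of ten gaps move by 0.4 kcal/mol or less; where the gap is called in electronic energy, in 357 pairs, the order holds in the zero-point-corrected energy in 344, turns in none and is too close to call in 13; this pair is one of those counted.

For a further pair of this class, the gap in electronic energy carries over to the zero-point-corrected energy as it is, within 0.4 kcal/mol in eight cases of ten; a single barrier is another matter: its median move, 2.1 kcal/mol, is at least twice the gap's, 0.2 kcal/mol; these numbers are on the change of the kind of energy alone, not on how true the harmonic treatment is.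

With 0.2 kcal/mol, the move of this pair's gap lies within the allowance of 0.4 kcal/mol; the order of the two holds, with the trifluoromethyl member the lower in electronic energy as in the zero-point-corrected energy.

How often such an estimate holds was counted on some computed cases of the class; for further cases it may hold less often.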